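`N#Cc1cccc(-[c:2]2[n:1][n:6](C3CC3)[c:4](=O)[o:5]2)c1`

How high is the barrier for this ring to lose carbon dioxide, when one saddle point seems to carry several different numbers?

Good question, and we can begin with the drawing. The five-membered ring holds C2, N1, N6, C4 and O5. C2 carries a benzene ring with a cyano group in the meta position, N6 carries a cyclopropyl group, and C4 carries a carbonyl oxygen beside O5. The change as drawn is `N#Cc1cccc(-[c:2]2[n:1][n:6](C3CC3)[c:4](=O)[o:5]2)c1>>N#Cc1cccc([C:2]#[N+:1][N-:6]C2CC2)c1.O=[C:4]=[O:5]`. As drawn, from left to right, this step is a loss of carbon dioxide from a 1,3,4-oxadiazol-2(3H)-one to a nitrile imine. Two bonds break: C2-O5 and N6-C4. Carbon C4 departs with both its oxygens, and C2, N1 and N6 stay on the benzene ring as a chain of three atoms.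

What might one think before any calculation? From these structures one would expect the fragmentation to be uphill in electronic energy. The forecaster reasoned that two strong ring bonds and the ring's delocalization would be lost. It argued that the new pi bonds and the very stable linear carbon dioxide would repay this only in part. The forecaster expected the barrier to lie above the product, since the dipole would have to form through an awkward bent geometry.

One convention comes ahead of everything else: energies are given in electronic energy at ωB97M-V/def2-TZVP//B3LYP-D3(BJ)/def2-SVP in the gas phase and a barrier is counted from the reactant at its lowest located minimum, unless something else is named. On that footing, the saddle point has a barrier of 63.2 kcal/mol at ωB97M-V/def2-TZVP//B3LYP-D3(BJ)/def2-SVP in the gas phase, in electronic energy, above the reactant at its lowest located minimum. The blind forecast of 40.0 kcal/mol for the barrier in electronic energy above the reactant at its lowest located minimum at ωB97M-V/def2-TZVP//B3LYP-D3(BJ)/def2-SVP in the gas phase came out 23.2 kcal/mol too low.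

Each kind of energy is a different accounting of one and the same saddle point, so take them as rungs of a ladder. The first rung carries a barrier of 59.9 kcal/mol at ωB97M-V/def2-TZVP//B3LYP-D3(BJ)/def2-SVP in the gas phase, in electronic energy with zero-point energy, above the reactant at its lowest located minimum. Next stands a barrier of 60.6 kcal/mol at ωB97M-V/def2-TZVP//B3LYP-D3(BJ)/def2-SVP in the gas phase, in enthalpy, above the reactant at its lowest located minimum. The third rung holds a barrier of 57.8 kcal/mol at ωB97M-V/def2-TZVP//B3LYP-D3(BJ)/def2-SVP in the gas phase, in free energy (harmonic, 1 atm), above the reactant at its lowest located minimum.

Low modes are the next matter. The treatment after Grimme gives each vibration an entropy between that of a harmonic oscillator and that of a free rotor, nearer the rotor the softer the vibration, while zero-point energy and enthalpy stay harmonic. With that treatment the saddle point has a barrier of 58.7 kcal/mol at ωB97M-V/def2-TZVP//B3LYP-D3(BJ)/def2-SVP in the gas phase, in free energy (low modes after Grimme, 1 atm), above the reactant at its lowest located minimum. The standard state is the remaining choice on the ladder. Under the other standard state, the harmonic count has a barrier of 57.8 kcal/mol at ωB97M-V/def2-TZVP//B3LYP-D3(BJ)/def2-SVP in the gas phase, in free energy (harmonic, 1 M), above the reactant at its lowest located minimum. The count with low modes has a barrier of 58.7 kcal/mol at ωB97M-V/def2-TZVP//B3LYP-D3(BJ)/def2-SVP in the gas phase, in free energy (low modes after Grimme, 1 M), above the reactant at its lowest located minimum.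

From where is all this counted? The path has a starting point of its own, and from there the calculation has a barrier of 63.2 kcal/mol at ωB97M-V/def2-TZVP//B3LYP-D3(BJ)/def2-SVP in the gas phase, in electronic energy, above the minimum at the reactant end of the path.

Where does the step lead? One figure is a reaction energy of 41.2 kcal/mol at B3LYP-D3(BJ)/def2-SVP in the gas phase, in electronic energy, between the minima at the two ends of the path. Another is a reaction energy of 47.4 kcal/mol at ωB97M-V/def2-TZVP//B3LYP-D3(BJ)/def2-SVP in the gas phase, in electronic energy, between the minima at the two ends of the path. The products have a reaction energy of 51.6 kcal/mol at ωB97M-V/def2-TZVP//B3LYP-D3(BJ)/def2-SVP in the gas phase, in electronic energy, between the separate, relaxed molecules of the two sides. The blind forecast of 18.0 kcal/mol for the reaction energy in electronic energy between the separate, relaxed molecules of the two sides at ωB97M-V/def2-TZVP//B3LYP-D3(BJ)/def2-SVP in the gas phase came out 33.6 kcal/mol too low.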